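What barrier and what transition state belong to the rearrangement `C[CH:4]1C[C:9]1(C)[NH:8][C:3](=O)O>>[H]/[N:8]=[C:9](/C)C[CH:4](C)[C:3](=O)O`? The forecaster could see the drawn structures, the bonds that change, the level and the medium. No number of the calculation could reach it.

The drawn reactant has a three-membered ring of C4, C9 and an unlabelled methylene carbon. C9 carries a methyl group and N8, and C4 carries a methyl group and a hydrogen. N8 carries one hydrogen and is joined to C3, which bears a carbonyl oxygen and a hydroxyl group. In the drawn product, C4-C3 forms, C9-C4 breaks, N8-C3 breaks and C9-N8 rises to a double bond. The methylene carbon stays bonded to C9 and C4 and ends as the link between them. The two methyl groups stay where they were, and both oxygens stay on C3.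

The forecaster pictured C3 migrating from N8 to C4 across a four-centre arrangement of N8, C3, C4 and C9. It thought such a shift geometrically constrained and electronically disfavoured. The forecaster expected some help from the opening of the ring and from the new imine and carboxylic acid. The forecaster reasoned that the methyl group on C9 would support positive character on C9 and that the lone pair on N8 would then donate into C9. C4 should be able to accept the incoming carbon as a secondary centre. The forecaster supposed, probably mistakenly, that the two oxygens on C3 should let C3 carry some carbanionic or ketene-like character as its bond to nitrogen stretched (such a carbon is electrophilic, and the oxygen lone pairs support positive, acylium-like character). The forecaster expected all this to lower the cost of the migration somewhat. It still expected the price of stretching the nitrogen-carbon bond and a ring carbon-carbon bond at once to outweigh that help. The forecaster guessed a figure for the barrier from that balance.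

The forecaster expected the forming C4-C3 to be long at the transition state and the breaking N8-C3 to be clearly stretched. It guessed a figure for each. The forecaster reasoned that the ring would open readily while the new bond was still undeveloped. It concluded that the transition state should sit between the two endpoints and be central.

Now the height of the climb. Barriers are counted from the minimum at the reactant end of the path; unless something else is named they are given in electronic energy, in the gas phase, at ωB97M-V/def2-TZVP//B3LYP-D3(BJ)/def2-SVP. The calculation gives a barrier of 83.6 kcal/mol in electronic energy above the minimum at the reactant end of the path at ωB97M-V/def2-TZVP//B3LYP-D3(BJ)/def2-SVP in the gas phase. The blind forecast of 48.0 kcal/mol for the barrier in electronic energy above the minimum at the reactant end of the path at ωB97M-V/def2-TZVP//B3LYP-D3(BJ)/def2-SVP in the gas phase came out 35.6 kcal/mol too low. For the overall step, the two ends of the path are linked by a reaction energy in electronic energy between the minima at the two ends of the path at ωB97M-V/def2-TZVP//B3LYP-D3(BJ)/def2-SVP in the gas phase that comes to -2.5 kcal/mol. Along the path the bonds change in one stage.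

The geometry of the saddle point comes next. For the new bond the path ends at a C4-C3 distance of 1.52 Å at the product end of the path, and the saddle point has a C4-C3 distance of 1.93 Å at the transition state. The forecast of 2.10 Å for C4-C3 came out 0.17 Å too long. The bond to nitrogen starts from an N8-C3 distance of 1.36 Å at the reactant end of the path and stands at an N8-C3 distance of 1.59 Å at the transition state. The forecast of 1.90 Å for N8-C3 came out 0.31 Å too long. The ring bond goes from a C9-C4 distance of 1.52 Å at the reactant end of the path to a C9-C4 distance of 1.95 Å at the transition state. C4-C3 at the transition state, 1.93 Å, and C9-C4, 1.95 Å, are about the same.

What remains is how far each bond has come. By bond order is meant the Wiberg bond order in the IAO basis, by charge the IAO charge, at B3LYP-D3(BJ)/def2-SVP. The optimised saddle point has C4-C3 with a bond order of 0.52 at the transition state, C9-C4 with a bond order of 0.28 and N8-C3 with a bond order of 0.71. Beside these stands C9-N8 with a bond order of 1.15. The bond order of N8-C3 at the transition state, 0.71, is larger than that of C9-C4, 0.28. As progress, C4-C3 has made 54% of its change in bond order at the transition state, C9-C4 has made 71% of its change in bond order and N8-C3 has made 40% of its change in bond order. At the transition state, C9-C4 is further along than N8-C3. On average the three forming and breaking bonds stand at 55% of their change in bond order at the transition state. The blind forecast that the transition state would be central holds: this is a central transition state.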